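`C[N:2]=[C:3]=Nc1cccc(C(F)(F)F)c1.C[C:7](=[O:9])[OH:8]`

A methyl group sits on N2 of the carbodiimide `C[N:2]=[C:3]=Nc1cccc(C(F)(F)F)c1`, and C3, the central carbon, stands between N2 and a second nitrogen that bears a phenyl ring with a trifluoromethyl group meta to that nitrogen. In the carboxylic acid `C[C:7](=[O:9])[OH:8]`, C7 carries a methyl group, the carbonyl oxygen O9 and the hydroxyl oxygen O8, and O8 carries H8. The product drawn from these two molecules is `C[NH:2]/[C:3](=N/c1cccc(C(F)(F)F)c1)[O:9][C:7](C)=[O:8]`. As drawn, from left to right, this step is an addition of a carboxylic acid to a carbodiimide over a ring of six, giving the O-acylisourea. C3-O9 forms between the carbonyl oxygen of the acid and the central carbon of the carbodiimide. H8 leaves O8 and passes to N2, the nitrogen that bears the methyl group. O8-H8 breaks and N2-H8 forms. N2-C3 drops to a single bond. In the product, N2 carries its methyl group, the former H8 and C3. O9-C7 drops to a single bond and C7-O8 rises to a double bond. O9 now bridges C3 and C7, and O8 is the carbonyl oxygen of the new acyl group. C3 in the product is bonded to three heteroatoms: N2, O9 and the nitrogen that bears the phenyl ring. Every barrier is taken from the separated molecules; no structure was relaxed in a solvent model: each such model acts on the gas-phase geometries as they are; one level serves throughout, B3LYP-D3(BJ)/def2-SVP, and the energies are electronic. For this step the calculation gives a barrier of 2.0 kcal/mol in the gas phase and of 6.8 kcal/mol in a conductor-like polarizable continuum model of acetonitrile; the shift with the change of medium is +4.8 kcal/mol. Among the steps counted for the class, 53 in all, the median shift of the barrier is +4.2 kcal/mol; eight of ten lie between +2.9 kcal/mol and +4.7 kcal/mol; this step, itself counted, lies above that span. For a further step that belongs to this class, its barrier in the gas phase plus 4.2 kcal/mol stands for the one in the conductor-like model of acetonitrile, in most cases within 1.3 kcal/mol, the farthest that the span runs from its median; such a margin leaves the continuum model's own error aside. Carried out on this step, the rule gives 2.0 kcal/mol plus 4.2 kcal/mol, that is 6.2 kcal/mol; computed in the conductor-like model of acetonitrile, the barrier is 6.8 kcal/mol, so that 0.6 kcal/mol lies between the two, inside the margin; the barrier in the gas phase, left as it is, lies 4.8 kcal/mol from the value computed in the conductor-like model of acetonitrile; the margin goes by the span's longer side, so a step past the end that lies nearer the median may still be inside it.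

How often such an estimate holds was counted on some computed cases of the class; for further cases it may hold less often.

This step's gas-phase barrier is better taken from ωB97M-V/def2-TZVP, which on the same geometries gives 9.3 kcal/mol.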